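In `CC(C)(C)[C@H:9](C)[c:1]1[n:4][o:5][c:6](=O)[o:2]1>>CC(C)(C)[C@H:9](C)[N:4]=[C:1]=[O:2].O=[C:6]=[O:5]`, the ring carbon C1 carries one substituent, the stereocentre C9, and C9 bears a hydrogen, a methyl group and a tert-butyl group. The reactant is a dioxazolone, a five-membered ring in which C1 is joined to N4 and O2, N4 is joined to O5, and C6 stands between O5 and O2. C6 carries an exocyclic carbonyl oxygen, and N4, O5 and O2 carry no substituent. The ring nitrogen N4 stands next to C1, two bonds from C9. At C9, the reaction changes the partner: C9-C1 breaks and C9-N4 forms, carrying the stereocentre from the ring carbon to the nitrogen. In the ring, N4-O5 breaks and C6-O2 breaks, and the ring comes apart into two fragments. O5-C6 rises to a double bond, and C6 leaves with its two oxygens as carbon dioxide. C1-O2 rises to a double bond in the other product, an isocyanate, in which N4 now bears C9 and a double bond to C1.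

This reaction's class has a card (the numbers of one class's reactions, counted together), which rests on 49 reactions of our own computing; each is, as drawn, a loss of carbon dioxide from a dioxazolone to an isocyanate (the Lossen type); these reactions all start from 3-methyl-1,4,2-dioxazol-5-one, or a 1,4,2-dioxazol-5-one whose position 3 is bound to a saturated CH group or a saturated carbon without hydrogen. Electronic energies throughout, at ωB97M-V/def2-TZVP//B3LYP-D3(BJ)/def2-SVP in the gas phase; barriers are measured from the minimum at the reactant end of the path. 41.8 kcal/mol is the card's median barrier, and 40.3 kcal/mol to 44.0 kcal/mol holds eight of ten of its barriers. For a member left out, the estimate by the others' median lies 1.5 kcal/mol from its calculated barrier on the mean; it comes within two kcal/mol for 80% of the members. Made without this reaction, the estimate is 41.8 kcal/mol. Calculated, this reaction's barrier is 40.7 kcal/mol. This reaction's barrier falls inside the span of eight of ten of the card's barriers. By 1.1 kcal/mol the estimate is too high: a miss smaller than the card's mean error, 1.5 kcal/mol. At the saddle point, for C9-N4 eight of ten of the card's reactions have 2.22 Å to 2.30 Å, the card estimates 2.25 Å, and the calculation gives 2.21 Å; for C9-C1 eight of ten of the card's reactions have 1.57 Å to 1.63 Å, the card estimates 1.59 Å, and the calculation gives 1.57 Å; for N4-O5 eight of ten of the card's reactions have 1.91 Å to 1.96 Å, the card estimates 1.94 Å, and the calculation gives 1.95 Å; for C6-O2 eight of ten of the card's reactions have 2.13 Å to 2.20 Å, the card estimates 2.17 Å, and the calculation gives 2.14 Å.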